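`CC(=O)[N-:5]/[N+:1](C)=[N:4]/C.C[CH:6]=[CH2:3]>>CC(=O)[N:5]1[N:1](C)[N:4](C)[CH2:3][C@H:6]1C`

`CC(=O)[N-:5]/[N+:1](C)=[N:4]/C.COC(=O)[CH:6]=[CH2:3]>>COC(=O)[C@H:6]1[N:5](C(C)=O)[N:1](C)[N:4](C)[CH2:3]1`

As drawn, from left to right, either reaction is a 1,3-dipolar cycloaddition of an azimine to an alkene.

The single change between the two structures is the group on C6 of the alkene: the methyl member carries a methyl group there, the methoxycarbonyl member a methoxycarbonyl group, an ester joined to C6 through its carbonyl carbon. That group sits directly on a reacting atom, one that gains a bond in the cycloaddition. The alkene of the methyl member is propene, that of the methoxycarbonyl member methyl acrylate; in each, C3 is the methylene end of the double bond C3-C6. The azimine is the same molecule in both members, a chain of three nitrogens, N5, N1 and N4. N5 carries the formal negative charge and an acetyl group, N1 the formal positive charge and a methyl group, and N4 a methyl group and a double bond to N1. Two bonds form, N4-C3 and N5-C6, and no bond breaks as drawn. N4-N1 drops to a single bond, and C3-C6 drops to a single bond. Each product is an uncharged saturated five-membered ring of N5, N1, N4, C3 and C6, with the acetyl group on N5, methyl groups on N1 and N4, and the varied group on C6.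

The numbers compared are electronic energies in the gas phase; no lower barrier is named where the two lie within 1.0 kcal/mol; the zero of both barriers is the separated molecules; both levels are asked on one set of geometries, optimised at B3LYP-D3(BJ)/def2-SVP. At B3LYP-D3(BJ)/def2-SVP the calculation gives 6.5 kcal/mol for the methyl member and 3.4 kcal/mol for the methoxycarbonyl member; between the two lies a gap of 3.1 kcal/mol, the methoxycarbonyl member being the lower. The methyl member's barrier stands at 11.6 kcal/mol and the methoxycarbonyl member's at 9.6 kcal/mol at B3LYP-D3(BJ)/def2-TZVP: the two lie 2.0 kcal/mol apart, and the methoxycarbonyl member has the lower barrier. Going from B3LYP-D3(BJ)/def2-SVP to B3LYP-D3(BJ)/def2-TZVP, the barrier of the methyl member moves by +5.1 kcal/mol, that of the methoxycarbonyl member by +6.2 kcal/mol; the gap, the methoxycarbonyl member's barrier less the methyl member's, goes from -3.1 kcal/mol to -2.0 kcal/mol: a move of 1.1 kcal/mol. Taking the counted pairs of the class together, 189 pairs of 162 reactions, a gap moves by 0.7 kcal/mol in the median where a barrier moves by 6.3 kcal/mol (sizes alone), and by 1.3 kcal/mol or less in eight pairs of ten; of the 117 pairs whose gap is called at B3LYP-D3(BJ)/def2-SVP, the order is kept at B3LYP-D3(BJ)/def2-TZVP by 86, turned round by none and too close to call for 31; this pair is among those counted. Where a further pair of the class comes in, carry the gap over from B3LYP-D3(BJ)/def2-SVP to B3LYP-D3(BJ)/def2-TZVP unchanged and allow 1.3 kcal/mol, which covers eight cases of ten; against a gap's 0.7 kcal/mol, a barrier's own median move is 6.3 kcal/mol: twice as much or more; the 1.3 kcal/mol comes from the spread of the gaps' moves and holds nothing of the error of either level. Here the gap moves by 1.1 kcal/mol and so lies within the 1.3 kcal/mol that eight of ten keep; the methoxycarbonyl member has the lower barrier at B3LYP-D3(BJ)/def2-SVP and at B3LYP-D3(BJ)/def2-TZVP alike: the order holds.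

How often such an estimate holds was counted on some computed cases of the class; for further cases it may hold less often.

Each member's transition state is the exo one; the endo paths are not compared here.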